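Start where the forecaster started, with its first look at the drawing: `C[CH:6]=[N+:9]=[N-:7].C[C:1]#[C:8]C(F)F>>C[C@H:6]1[N:9]=[N:7][C:8](C(F)F)=[C:1]1C`. As drawn, from left to right, this step is a 1,3-dipolar cycloaddition of a diazo compound to an alkyne. Partner A is `C[CH:6]=[N+:9]=[N-:7]`, which bears C6, N7 and N9, and partner B is `C[C:1]#[C:8]C(F)F`, which bears C1 and C8.

Read the structures with me. C6 carries a methyl group, C1 carries a methyl group too, and C8 carries the difluoromethyl group. Two bonds form, C6-C1 and N7-C8, and they close a ring of five atoms. C1-C8 drops to a double bond, and C6-N9 drops to a single bond.

What did that first look take in? The forecaster reasoned that no bond would break, so the step should release a great deal of energy. From that it expected a transition state on the reactant side, an early one, with both new bonds still long.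

And what about the two ends of each new bond? The forecaster thought of C6 as the nucleophilic end of partner A. It reasoned that the methyl group on C6 should raise the top filled orbital of that partner. The difluoromethyl group on C8 should pull electron density out of partner B and lower its empty orbital. The forecaster expected that orbital to carry its larger share on C1, so C6-C1 should be the shorter of the two forming bonds at the transition state. It guessed a distance for each of them.

You will want a height as well. The methyl group on C1 was thought to push mildly against C6 and to offset part of the pull of the difluoromethyl group. The forecaster judged the electronic match favourable all the same, and it guessed a figure for the barrier.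

Now leave the forecast and turn to the calculation. What kind of path do you get? The path runs in one stage, and the saddle point carries a single imaginary frequency of 415i cm-1.

How long are the forming bonds there? The optimised structure has C6-C1 at 2.28 Å at the transition state. The forecast of 2.22 Å for C6-C1 was 0.06 Å too short, which counts as a hit. Now the second new bond, with N7-C8 at 2.33 Å. The forecast of 2.42 Å for N7-C8 was 0.09 Å too long, which counts as a hit. In the ring at the end of the path you find C6-C1 at 1.50 Å at the product end of the path and N7-C8 at 1.43 Å. What does the motion over the saddle look like? C6-C1 makes up 67% of the stretching of the two forming bonds in the imaginary mode, and N7-C8 makes up 33% of the stretching of the two forming bonds in the imaginary mode.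

How high is the climb? Energies are given in enthalpy at ωB97X-D/def2-TZVP//B3LYP-D3(BJ)/def2-SVP in the gas phase and a barrier is counted from the complex of the two partners, unless something else is named. The calculation gives an 18.2 kcal/mol barrier at ωB97X-D/def2-TZVP//B3LYP-D3(BJ)/def2-SVP in the gas phase, in enthalpy, above the complex of the two partners. The blind forecast of 15.5 kcal/mol for the barrier in enthalpy above the complex of the two partners at ωB97X-D/def2-TZVP//B3LYP-D3(BJ)/def2-SVP in the gas phase was 2.7 kcal/mol too low. Across the whole step you then have a -53.5 kcal/mol reaction energy at ωB97X-D/def2-TZVP//B3LYP-D3(BJ)/def2-SVP in the gas phase, in enthalpy, between the minima at the two ends of the path.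

Take the orbitals of the two partners next. Partner A brings the HOMO of partner A at -5.7 eV at B3LYP-D3(BJ)/def2-SVP and the LUMO of partner A at -1.2 eV at B3LYP-D3(BJ)/def2-SVP. Partner B brings the HOMO of partner B at -7.8 eV at B3LYP-D3(BJ)/def2-SVP and the LUMO of partner B at 0.2 eV at B3LYP-D3(BJ)/def2-SVP. Across the two partners, the gap from the HOMO of partner B to the LUMO of partner A at B3LYP-D3(BJ)/def2-SVP, 6.6 eV, is larger than the gap from the HOMO of partner A to the LUMO of partner B at B3LYP-D3(BJ)/def2-SVP, 6.0 eV.

One more convention before you go on: the charges are IAO charges and the bond orders are of Wiberg's kind, in the IAO basis, at B3LYP-D3(BJ)/def2-SVP. Where does the charge sit? Compare -0.24 e on C6 at the reactant end of the path with -0.13 e on C6 at the transition state. Then compare -0.17 e on N7 at the reactant end of the path with -0.09 e on N7 at the transition state. Between the partners, partner A has given up 0.13 e of charge at the transition state, and partner B has taken up 0.13 e of charge at the transition state.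

What do the bonds of the ring look like at the saddle point? The bond order of N7-C8 at the transition state, 0.23, is smaller than that of C6-C1, 0.29. Among the bonds that partner A and partner B bring along, you read C6-N9 with a bond order of 1.31 at the transition state, C1-C8 with a bond order of 2.50 and N9-N7 with a bond order of 2.30.

So how far along is the step? C6-C1 has made 29% of its change in bond order, and N7-C8 has made 21% of its change in bond order. The two forming bonds have made 25% of their change in bond order on average. The blind forecast that the transition state would be early holds: the transition state is early.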